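Which bonds change in the step `F[C:9]([CH:3]=[CH2:2])=[CH2:1].O=C1C=CC(=O)[CH:8]=[C:6]1Br>>O=C1C=CC(=O)[C@@H:8]2[CH2:2][CH:3]=[C:9](F)[CH2:1][C@:6]12Br`, and what does the calculation give for its barrier? The step drawn here, read from left to right, is a Diels-Alder reaction. The two new bonds C2-C8 and C1-C6 have to be made, and the second bonds of two double bonds in the chain and of one in the ring have to be given up. The diene, `F[C:9]([CH:3]=[CH2:2])=[CH2:1]`, is a chain of four carbons in the sequence C1, C9, C3, C2. C1 and C2 are its methylene ends, C3 bears one hydrogen, and C9 bears the fluorine. The other molecule, `O=C1C=CC(=O)[CH:8]=[C:6]1Br`, is a quinone: a six-membered ring with two carbonyl groups opposite each other. Its double bond C8-C6 carries bromine on C6 and one hydrogen on C8, and each of these two atoms is joined to a carbonyl carbon. The ring's other carbon-carbon double bond carries two hydrogens and stays as drawn. The pairing is also fixed by the drawing: C1, the end next to the fluorine-bearing C9, joins the bromine-bearing C6, and C2, the end next to C3, joins C8. C9-C1 drops to a single bond, C2-C3 drops to a single bond, and C8-C6 drops to a single bond. C3-C9 rises to a double bond, with the fluorine on C9. The product holds a new six-membered carbon ring, fused along C8-C6 to the ring of the two carbonyl groups. C6 now bears bromine, C1, C8 and a carbonyl carbon, and C8 bears hydrogen, C2, C6 and a carbonyl carbon. On geometries from B3LYP-D3(BJ)/def2-SVP throughout: electronic energies in the gas phase, with barriers from the separated molecules. This step's barrier is 22.4 kcal/mol at B3LYP/def2-SVP and 9.2 kcal/mol at B3LYP-D3(BJ)/def2-SVP: it moves by -13.2 kcal/mol. Its class, 3,831 steps computed alike, has a median of -10.5 kcal/mol for that change, with eight of ten from -12.3 kcal/mol to -9.0 kcal/mol: this step lies under the lower end of that span. Add the class's median to a barrier at B3LYP/def2-SVP: in eight of ten or more of these steps the sum lay within 1.8 kcal/mol of the barrier at B3LYP-D3(BJ)/def2-SVP; on a next step of the class allow for as much. This step's own sum, 11.9 kcal/mol, misses its barrier at B3LYP-D3(BJ)/def2-SVP by 2.7 kcal/mol: more than the allowance.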